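`C[CH:7]=[N+:9]=[N-:6].C1CC[C:4](=[S:5])CC1`

Notes for later, this one step. Start with the ring where everything changes: C7, N9, N6, C4 and S5, five atoms closing on each other. The step as drawn: `C[CH:7]=[N+:9]=[N-:6].C1CC[C:4](=[S:5])CC1>>C[C@H:7]1[N:9]=[N:6][C:4]2(CCCCC2)[S:5]1`.

The step drawn here, read from left to right, is a 1,3-dipolar cycloaddition of a diazo compound to a thiocarbonyl group.

Partner A is `C[CH:7]=[N+:9]=[N-:6]`, which bears N6, C7 and N9, and partner B is `[S:5]=[C:4]1CCCCC1`, which bears C4 and S5. Partner A has a methyl group on C7, and C7 also carries one hydrogen. N9 is the central nitrogen, formally positive, and N6 is the terminal nitrogen, formally negative. Partner B is a ring of six carbons. C4 is one of them, double-bonded to S5.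

Reading off the drawing, two bonds form, C7-S5 and N6-C4. In the product, C7-N9 has dropped to a single bond, and so has S5-C4. Open questions: how do the two new bonds share the work? Where on the path does the saddle point lie? Which partner gives electrons, and what does it cost to bend each one into shape?

Geometry comes next. The saddle point shows 2.53 Å for C7-S5 and 2.25 Å for N6-C4 at the transition state. At the other end of the path stand C7-S5 measuring 1.85 Å at the product end of the path and N6-C4 measuring 1.48 Å.

How far has each bond come? For the terms used from here on, bond orders are Wiberg bond orders in the IAO basis and charges are IAO charges, at B3LYP-D3(BJ)/def2-SVP. The bond order of C7-S5 at the transition state, 0.28, and that of N6-C4, 0.29, are about the same. The two forming bonds have made 28% of their change in bond order on average at the transition state, and C7-S5 and N6-C4 are about equally far along at the transition state. Along the path C7-S5 and N6-C4 change together, and along the path the bonds change in one stage. The transition state is early. The old framework at this point has a bond order of 1.36 for C7-N9 at the transition state, a bond order of 1.54 for S5-C4 and a bond order of 2.26 for N9-N6.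

Now the electrons. In the optimised structure, partner A has given up 0.18 e of charge at the transition state, and partner B has taken up 0.18 e of charge at the transition state.

On to energies, where barriers are counted from the complex of the two partners; unless something else is named they are given in free energy (low modes after Grimme, 1 M), in the gas phase, at ωB97M-V/def2-TZVP//B3LYP-D3(BJ)/def2-SVP. What does the bending cost? The electronic distortion energy of partner B at B3LYP-D3(BJ)/def2-SVP in the gas phase, 4.5 kcal/mol, is smaller than that of partner A, 11.8 kcal/mol. Against that cost the calculation sets an electronic interaction energy of -17.3 kcal/mol between the two distorted partners at the transition state at B3LYP-D3(BJ)/def2-SVP in the gas phase.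

How high is the climb? The computed answer is a barrier in free energy (low modes after Grimme, 1 M) above the complex of the two partners at ωB97M-V/def2-TZVP//B3LYP-D3(BJ)/def2-SVP in the gas phase that comes to 9.7 kcal/mol.

Where does the step end? The path closes with a reaction energy in free energy (low modes after Grimme, 1 M) between the minima at the two ends of the path at ωB97M-V/def2-TZVP//B3LYP-D3(BJ)/def2-SVP in the gas phase that comes to -29.2 kcal/mol.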